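Look at the reacting atoms in `CC[N:1]=[N+:4]=[N-:6].COC(=O)CC[C:3]#[CH:8]>>CC[n:1]1[n:4][n:6][cH:8][c:3]1CCC(=O)OC` and ask what sits on them. N1 carries an ethyl group, C3 carries a two-carbon chain ending in a methyl ester group, and C8 carries a hydrogen. As drawn, from left to right, this step is a 1,3-dipolar cycloaddition of an azide to an alkyne. What are the molecules? On the left you have ethyl azide, with its chain of three nitrogens N1, N4 and N6, a formal plus charge on N4 and a formal minus charge on N6. Beside it stands the alkyne, whose triple bond is C3-C8. On the right you have one molecule, a triazole: a ring of five atoms, three nitrogens and two carbons, with the ethyl group and the ester chain on the neighbouring ring atoms N1 and C3. Which bonds are new? N1-C3 forms, joining the ethyl-bearing end of the azide to the alkyne carbon that bears the chain. N6-C8 forms as well, joining the bare end of the azide to the carbon with the hydrogen. Which bonds are gone? None breaks as drawn. C3-C8 is a triple bond on the left and a ring bond on the right, while N1-N4 and N4-N6, double bonds on the left, are ring bonds on the right. The formal charges on N4 and N6 are absent from the product. Throughout this class two molecules become one; everything here is at B3LYP-D3(BJ)/def2-SVP in the gas phase, the geometries and harmonic frequencies too; both reaction energies are taken between the separate, relaxed molecules of the two sides, the reactant side's energy being taken off the product side's. In electronic energy the reaction energy is -77.2 kcal/mol, with zero-point energy -71.7 kcal/mol: this step's correction comes to +5.5 kcal/mol. The correction is a change in zero-point energy, the energy that every vibration keeps even at absolute zero: one molecule made from two has more vibrations than the two had together. Over all 22,029 computed steps in which two molecules become one, whatever their class, none larger than 28 non-hydrogen atoms, the corrections have their median at +4.5 kcal/mol; +3.4 kcal/mol to +5.6 kcal/mol holds four in five; for a similar step of a class not counted here: add 4.5 kcal/mol to its electronic reaction energy; margin 1.1 kcal/mol. That count is mostly of cycloadditions, though, and a whole class of any kind can lie outside its margin. +4.9 kcal/mol is the median correction of 427 counted steps of this one class; four in five of them lie from +4.3 kcal/mol to +5.3 kcal/mol; the step told here stands over that range. With the class known, add 4.9 kcal/mol to a further step's electronic reaction energy to get the one with zero-point energy, with a margin of 0.6 kcal/mol, as far as that range reaches from the median; the two margins come from how far the corrections scatter; the error of the level itself is in neither. Worked on this step, the rule by the count of molecules gives -72.7 kcal/mol; computed: -71.7 kcal/mol; 1.0 kcal/mol apart, inside the count's margin of 1.1 kcal/mol. The class's rule on this step: -77.2 kcal/mol plus 4.9 kcal/mol gives -72.3 kcal/mol, 0.6 kcal/mol from the computed -71.7 kcal/mol, inside the class's margin of 0.6 kcal/mol; here the class's rule comes nearer; since the class's margin is the longer side of the class's range, a step beyond the end nearer the median can still lie inside that margin.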